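`[CH2:7]=[CH:10][O-:1].CC/[CH:8]=[CH:5]/[CH:2]=[O:6]`

The one bond to be made here is C7-C8, and the drawing shows no bond broken outright: `[CH2:7]=[CH:10][O-:1].CC/[CH:8]=[CH:5]/[CH:2]=[O:6]>>CC[C@@H:8]([CH2:7][CH:10]=[O:1])/[CH:5]=[CH:2]\[O-:6]`. On the left stands the enolate `[CH2:7]=[CH:10][O-:1]`, in which C7 is a methylene end, double-bonded to C10, and C10 carries O1, which bears the negative charge. Its partner is `CC/[CH:8]=[CH:5]/[CH:2]=[O:6]`: C8 carries the ethyl group and is double-bonded to C5, C5 is joined to C2, and C2 is double-bonded to O6. On the right stands `CC[C@@H:8]([CH2:7][CH:10]=[O:1])/[CH:5]=[CH:2]\[O-:6]`, where the negative charge sits on O6 and C8 carries four different groups: a hydrogen, the ethyl group, C7 and C5. Within the enolate, C7-C10 drops to a single bond and C10-O1 rises to a double bond. Within the other partner, C8-C5 drops to a single bond, C5-C2 rises to a double bond and C2-O6 drops to a single bond. Read from atom to atom, the chain O1, C10, C7, C8, C5, C2, O6 runs through every bond named so far, so seven atoms take part.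

The step drawn here, read from left to right, is a Michael addition of an enolate or phenolate through carbon.

The drawing alone leaves open how high the path climbs, where its transition state lies and how far the bonds have changed there. As a convention, unless something else is named, an energy here is an electronic energy at B3LYP-D3(BJ)/ma-def2-SVP (with p functions on hydrogen) in a conductor-like polarizable continuum model of dimethyl sulfoxide, and a barrier is counted from the complex of the two partners; the geometries were optimised in that medium too. In what follows, by bond order is meant the Wiberg bond order in the IAO basis.

The bond to watch along the path is C7-C8. 4% into the stretch of the path in which the bonds change, the electronic energy at B3LYP-D3(BJ)/ma-def2-SVP (with p functions on hydrogen) in a conductor-like polarizable continuum model of dimethyl sulfoxide stands at 1.3 kcal/mol above the complex of the two partners; C7-C8 is 2.86 Å long (bond order 0.08).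

Where does the transition state lie? The transition state lies at 45% of the stretch of the path in which the bonds change. How high is the path there? The climb comes out as a barrier of 2.9 kcal/mol in electronic energy above the complex of the two partners at B3LYP-D3(BJ)/ma-def2-SVP (with p functions on hydrogen) in a conductor-like polarizable continuum model of dimethyl sulfoxide. A second evaluation of the energy gives a barrier of 7.7 kcal/mol in electronic energy above the complex of the two partners at ωB97M-V/def2-TZVP//B3LYP-D3(BJ)/ma-def2-SVP (with p functions on hydrogen) in a conductor-like polarizable continuum model of dimethyl sulfoxide.

How far has the bond change come at the transition state? Judged by how far the bond change has come at the transition state, 28% (under 40% early, over 60% late), the transition state is early; the per cent of the stretch says where it lies on the way, which is another measure. Along the path the bonds change in one stage.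

At which point of the stretch is C7-C8 half changed? C7-C8 is half changed at 62% of the stretch of the path in which the bonds change.

C7-C8 is again the bond to look at. 74% into the stretch of the path in which the bonds change, the electronic energy at B3LYP-D3(BJ)/ma-def2-SVP (with p functions on hydrogen) in a conductor-like polarizable continuum model of dimethyl sulfoxide stands at 1.8 kcal/mol below the complex of the two partners; C7-C8 is 1.98 Å long (bond order 0.66). The point at 74% of that stretch is not the path's end: its energy stands 14.2 kcal/mol above the minimum at the product end of the path. For the whole step, the calculation finds a reaction energy of -16.0 kcal/mol in electronic energy between the minima at the two ends of the path at B3LYP-D3(BJ)/ma-def2-SVP (with p functions on hydrogen) in a conductor-like polarizable continuum model of dimethyl sulfoxide.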